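In `[CH:4]#[N+:6][CH2-:2].Fc1ccc(C[C:7]#[CH:8])cc1>>Fc1ccc(C[C:7]2=[CH:8][CH2:2][N:6]=[CH:4]2)cc1`, which bonds have to be made, and which broken? You make two, C4-C7 and C2-C8, and you break none. As drawn, from left to right, this step is a 1,3-dipolar cycloaddition of a nitrile ylide to an alkyne. Take `[CH:4]#[N+:6][CH2-:2]`: what do you see at its two ends? C4 carries one hydrogen and a triple bond to N6, which bears the formal positive charge; C2 is a methylene end with the formal negative charge, singly bonded to N6. Now `[CH:8]#[C:7]Cc1ccc(F)cc1`, an alkyne. C8 is its terminal carbon and carries one hydrogen. C7 carries a methylene link to a benzene ring, and that ring has fluorine para to the link. What do you get in `Fc1ccc(C[C:7]2=[CH:8][CH2:2][N:6]=[CH:4]2)cc1`? You get a five-membered ring that runs C7, C8, C2, N6, C4. C7-C8, triple in the alkyne, is drawn double there, and the triple bond between the nitrogen and C4 is drawn double as well. Both formal charges are gone from the drawing. The zero of every barrier is the separated molecules; one level serves throughout, B3LYP-D3(BJ)/def2-SVP, and the energies are electronic; no structure was relaxed in a solvent model: each such model acts on the gas-phase geometries as they are. This step's barrier is 5.8 kcal/mol in the gas phase and 7.2 kcal/mol in a conductor-like polarizable continuum model of toluene, and the shift is +1.4 kcal/mol. In the class as counted, 305 steps, the shifts centre on a median of +1.0 kcal/mol, with eight of ten inside +0.6 kcal/mol to +1.4 kcal/mol; this step, itself counted, lies at the upper edge of that span. With a further step of the class in view, to get the barrier in the conductor-like model of toluene, add 1.0 kcal/mol to the one in the gas phase, plus or minus 0.4 kcal/mol, the span's greatest distance from the median; the margin is as wide as the shift scatters in the class and says nothing of a model's accuracy. Worked through for this step, 5.8 kcal/mol plus 1.0 kcal/mol equals 6.8 kcal/mol; the calculation in the conductor-like model of toluene gives 7.2 kcal/mol, so that 0.4 kcal/mol lies between the two, inside the margin; with nothing added the gap would be 1.4 kcal/mol.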